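`C/[N:4]=[C:6](\c1cccnc1)[N:5]=[N+:2]=[N-:8]>>C[n:4]1[c:6](-c2cccnc2)[n:5][n:2][n:8]1`

`CC(C)(C)/[C:6](=[N:4]\C)[N:5]=[N+:2]=[N-:8]>>CC(C)(C)[c:6]1[n:4](C)[n:8][n:2][n:5]1`

The two reactions drawn here belong to one class: read from left to right, each is an azide-tetrazole ring closure.

The reacting core stays the same in both, atom for atom. Each starting molecule is an open chain: C6 is double-bonded to N4, which carries a methyl group, and single-bonded to N5, and N5 is the attached end of the azide chain N5, N2, N8. Ring closure joins the two ends of this arc, with the terminal azide nitrogen N8 bonding to N4. N4-N8 forms, the one new bond in both members, and no bond breaks as drawn. Around the new ring the drawing shifts its double bonds: N4-C6 and N5-N2 each drop to a single bond, and C6-N5 rises to a double bond. The one change between the members is the group on C6. In the 3-pyridyl member it is a pyridine ring, bonded through a ring carbon; in the tert-butyl member it is a carbon bearing three methyl groups. C6 keeps its three neighbours and stands directly next to N4, one end of the new bond. Each product is a tetrazole, with the methyl group on one ring nitrogen and the varied group on the ring carbon.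

The two barriers have one kind of zero: the reactant at its lowest located minimum; two barriers that lie 1.0 kcal/mol or less apart count as too close to call; one set of geometries, from B3LYP-D3(BJ)/def2-SVP, serves both levels; every barrier below is an electronic energy in the gas phase.

The barriers at M06-2X/def2-TZVP are 16.7 kcal/mol for the 3-pyridyl member and 15.0 kcal/mol for the tert-butyl member, a gap of 1.7 kcal/mol with the tert-butyl member as the lower.

At ωB97M-V/def2-TZVP the barrier is 13.8 kcal/mol for the 3-pyridyl member and 12.3 kcal/mol for the tert-butyl member; between the two lies a gap of 1.5 kcal/mol, the tert-butyl member being the lower.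

The 3-pyridyl member's barrier moves by -2.9 kcal/mol from M06-2X/def2-TZVP to ωB97M-V/def2-TZVP, the tert-butyl member's by -2.7 kcal/mol; with its sign, as the tert-butyl member's barrier less the 3-pyridyl member's, the gap reads -1.7 kcal/mol and then -1.5 kcal/mol: a move of 0.2 kcal/mol.

For the 424 pairs counted in this class, which 368 reactions make up, barriers move by 3.5 kcal/mol in the median, gaps by 0.1 kcal/mol, each taken without its sign; in eight of ten pairs the gap moves by 0.1 kcal/mol at most; of the 58 pairs whose gap is called at M06-2X/def2-TZVP, the order is kept at ωB97M-V/def2-TZVP by 51, turned round by none and too close to call for 7; the count holds this pair too.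

With a further pair of the class in view, what the gap is at M06-2X/def2-TZVP serves as the estimate at ωB97M-V/def2-TZVP, and 0.1 kcal/mol is what eight of ten keep within; a barrier by itself moves by 3.5 kcal/mol in the median, at least twice as far as a gap (0.1 kcal/mol); none of these numbers says how accurate either level is.

This pair's gap moves by 0.2 kcal/mol, beyond the 0.1 kcal/mol that eight of ten keep; the tert-butyl member has the lower barrier at M06-2X/def2-TZVP and at ωB97M-V/def2-TZVP alike: the order holds.

How often such an estimate holds was counted on some computed cases of the class; for further cases it may hold less often.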